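In `Cc1cc2c([c:7]c1OC[CH:9]=[CH2:5])C[C@]1(O)CCCC([C@@H]1CC2)(C)C>>C1c2[c:7]3c(OC[C@@H:9]3[CH2:5])c(C)cc2CC[C@H]2C(C)(CCC[C@]21O)C`, the radical centre C7 is a carbon of the aromatic ring and bears no hydrogen. One of its ring neighbours carries the allyloxy group, and the other carries a methylene group of the adjoining saturated ring. The ether oxygen and a methylene group tether C9, the inner carbon of the alkene, to the ring; C5 is the terminal alkene carbon. As drawn, the step is a five-membered ring closure by an aryl radical onto an allyl group. C9-C7 is the bond that forms. C5-C9 drops to a single bond, and the product carries its radical centre on C5.

What is the length of the alkene bond in the reactant? The alkene unit has C5-C9 at 1.32 Å at the start of the path. How far apart are the two carbons of the new bond at the saddle point, and what has become of the alkene bond there? The calculation returns a C9-C7 separation of 2.31 Å in the transition state, beside C5-C9 measuring 1.34 Å in the transition structure. The closed ring then shows C9-C7 measuring 1.52 Å at the product end of the path, alongside C5-C9 measuring 1.48 Å at the end of the path.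

How high is the barrier, and where does the step finish in energy? For the energies, gas-phase electronic energy is meant, counted from the minimum at the start of the path. Behind both geometries and energies stands the neural network potential OrbMol v2. The ring closure has a barrier of 5.2 kcal/mol. For the overall step, the calculation yields a reaction energy that comes to -31.5 kcal/mol between the path's two minima. The path started from one initial conformer. The potential approximates ωB97M-V with def2-TZVPD.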